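Notes to myself: one step, three levels.

In `CC(=O)[C:8]#[N+:6][N-:9]C` the acetyl group sits on C8 and the methyl group on N9, with N6 between them; N6 carries the positive formal charge and N9 the negative one. In `CC[C:3]#[CH:5]` the ethyl group sits on C3, and C5 is the terminal carbon, still carrying its hydrogen. The whole step as drawn is `CC(=O)[C:8]#[N+:6][N-:9]C.CC[C:3]#[CH:5]>>CC[c:3]1[c:8](C(C)=O)[n:6][n:9](C)[cH:5]1`.

The step drawn here, read from left to right, is a 1,3-dipolar cycloaddition of a nitrile imine to an alkyne.

Reading the labels, C8-C3 and N9-C5 are the two new bonds. The acetyl-bearing carbon therefore bonds to the ethyl-bearing carbon, and the terminal carbon bonds to the nitrogen with the methyl group. C8-N6 and C3-C5 are drawn as triple bonds on the left and as ring bonds on the right. The product is a five-membered ring of C3, C8, N6, N9 and C5, with the hydrogen still on C5.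

The saddle point and the minima on both sides were optimised at B3LYP-D3(BJ)/def2-SVP in the gas phase, and each other level here is a single point on those structures. How high is the barrier at the level that found them? What do the two single points give for the barrier and the reaction energy, and how far does each barrier stand from the first value?

Energies are given in electronic energy at B3LYP-D3(BJ)/def2-SVP in the gas phase and a barrier is counted from the complex of the two partners, unless something else is named. The optimisation level itself gives a barrier that comes to 10.7 kcal/mol above the complex of the two partners, in electronic energy at B3LYP-D3(BJ)/def2-SVP in the gas phase. The step as a whole comes with a reaction energy that comes to -107.0 kcal/mol between the minima at the two ends of the path, in electronic energy at B3LYP-D3(BJ)/def2-SVP in the gas phase.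

Now the single point that changes the basis set alone. The saddle point there carries a barrier that comes to 11.4 kcal/mol above the complex of the two partners, in electronic energy at B3LYP-D3(BJ)/def2-TZVP//B3LYP-D3(BJ)/def2-SVP in the gas phase. For the whole step, the calculation has a reaction energy that comes to -99.7 kcal/mol between the minima at the two ends of the path, in electronic energy at B3LYP-D3(BJ)/def2-TZVP//B3LYP-D3(BJ)/def2-SVP in the gas phase. Going from B3LYP-D3(BJ)/def2-SVP to B3LYP-D3(BJ)/def2-TZVP//B3LYP-D3(BJ)/def2-SVP, in electronic energy in the gas phase, moves the barrier, counted from the complex of the two partners, by 0.7 kcal/mol: the two values count as about the same.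

The other single point changes functional and basis set at once. Here the saddle point carries a barrier that comes to 13.5 kcal/mol above the complex of the two partners, in electronic energy at M06-2X/6-311+G(d,p)//B3LYP-D3(BJ)/def2-SVP in the gas phase. The whole step comes with a reaction energy that comes to -108.3 kcal/mol between the minima at the two ends of the path, in electronic energy at M06-2X/6-311+G(d,p)//B3LYP-D3(BJ)/def2-SVP in the gas phase. Going from B3LYP-D3(BJ)/def2-SVP to M06-2X/6-311+G(d,p)//B3LYP-D3(BJ)/def2-SVP, in electronic energy in the gas phase, raises the barrier, counted from the complex of the two partners, by 2.8 kcal/mol.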